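How high is the barrier of the step `C1(=NCCO1)c1c[n:5]cc(/C=C/c2c(C)cc(cc2C)-c2ccco2)c1.[CH3:7][Br:6]>>C(/c1c[n+:5](cc(C2=NCCO2)c1)[CH3:7])=C\c1c(C)cc(cc1C)-c1ccco1.[Br-:6]`, and how long are N5-C7 and C7-Br6 at its transition state?

The forecaster pictured the lone pair on N5 attacking C7 from behind the carbon-bromine bond. It reasoned that the step would turn two neutral partners into an ion pair. It thought that separating those charges would be costly. The forecaster judged that the small methyl carbon would give N5 easy access. The oxazoline ring was thought to withdraw electron density, and it should lower the nucleophilicity of N5 a little. The forecaster argued that the conjugated arm with its furan ring should spread the growing positive charge and offset that loss, but this was a mistake, as the arm is meta to N5 and cannot spread that charge by resonance. The forecaster expected these effects to fold into one figure for the barrier. For the geometry, the forecaster reasoned that the charge separation would make the transition state product-like in its bond breaking. It expected C7-Br6 to be clearly stretched beyond its normal length. It expected N5-C7 to be fairly advanced but clearly longer than the final bond.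

The change drawn is a halide displacement at carbon by a pyridine-type ring nitrogen. The substrate has a six-membered ring with one nitrogen, and that ring bears a five-membered oxazoline ring and an alkene arm. The arm ends in a benzene ring with two methyl groups and a furan ring. The ring nitrogen is N5, and in the bromomethane C7 carries Br6 and three hydrogens. N5-C7 forms and C7-Br6 breaks, so in the products N5 bears C7 and a positive charge, and Br6 stands apart as bromide.

The source of energies and geometries is OrbMol v2, which is a neural network potential. Gas-phase electronic energy is meant, counted from the complex of the two partners, where nothing else is named. How high is the climb? The calculation arrives at a barrier of 29.8 kcal/mol. The blind guess of 22.0 kcal/mol for the barrier came out 7.8 kcal/mol too low. The path was followed from one initial conformer.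

Now the saddle point itself. GFN2-xTB provided both the charges and the Wiberg bond orders. The two changing bonds carry an N5-C7 bond order of 0.41 at the saddle point and a C7-Br6 bond order of 0.53. The atoms N5, C7 and Br6 make an angle N5-C7-Br6 of 179° in the transition structure. For the forming bond, the optimised structures have an N5-C7 distance of 1.48 Å at the path's product end and N5-C7 at 1.90 Å at the saddle. The forecast of 2.00 Å for N5-C7 turned out 0.10 Å too long. The breaking bond shows C7-Br6 of length 1.94 Å at the start of the path and C7-Br6 at 2.49 Å in the transition state. The guess of 2.48 Å for C7-Br6 turned out 0.01 Å too short. The potential imitates ωB97M-V with def2-TZVPD.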